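Which bonds have to be made and broken in `C[C:3](=[O:10])[C:7](c1ccccn1)=[C:9]=[O:4].CO[C:1]#[CH:5]>>CO[c:1]1[c:9](=[O:4])[c:7](-c2ccccn2)[c:3](C)[o:10][cH:5]1`, and how far does its barrier depend on the kind of calculation?

The step drawn here, read from left to right, is a [4+2] cycloaddition of an alpha-oxoketene with an alkyne to a 4H-pyran-4-one.

Two new bonds have to be made: O10-C5 and C9-C1. Nothing drawn in the reactants has to break outright, and the remaining bonds change their order. C3-C7 rises to a double bond. O10-C3 drops to a single bond, C7-C9 drops to a single bond, and C5-C1 drops to a double bond. C9-O4 is drawn as a double bond on both sides.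

Now take the molecules one at a time. The ketene partner is `C[C:3](=[O:10])[C:7](=[C:9]=[O:4])c1ccccn1`. Its central carbon, C7, is joined to three atoms or groups: C9 by a double bond, C3 by a single bond, and a pyridine ring, attached through the ring carbon next to the ring nitrogen. C9 carries O4 by a double bond, which completes the ketene unit. C3 carries O10 by a double bond and also a methyl group, so C3 and O10 belong to an acetyl group on C7. The alkyne partner is `[CH:5]#[C:1]OC`. Its triple bond joins C1, which carries a methoxy group through oxygen, to C5, which carries a hydrogen. The ketene partner brings the four atoms O10, C3, C7 and C9, and the alkyne brings the two atoms C1 and C5. O10 meets the hydrogen-bearing end of the alkyne, and C9 meets the methoxy-bearing end.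

The product is `CO[c:1]1[cH:5][o:10][c:3](C)[c:7](-c2ccccn2)[c:9]1=[O:4]`, and what is new in it is a six-membered ring with one oxygen among its atoms. O10 now links C3 to C5, and C9 stands between C7 and C1 as the carbonyl carbon of that ring.

Barriers from the separated molecules, in electronic energy, in the gas phase, on geometries optimised at B3LYP-D3(BJ)/def2-SVP.

This step's barrier is 21.9 kcal/mol at B3LYP-D3(BJ)/def2-SVP and 25.6 kcal/mol at B3LYP-D3(BJ)/def2-TZVP: it moves by +3.7 kcal/mol.

In its class, 47 steps computed alike, the same change comes to +3.4 kcal/mol in the median and to between +2.9 kcal/mol and +4.1 kcal/mol in eight of ten: this step lies inside that span.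

Add the class's median to a barrier at B3LYP-D3(BJ)/def2-SVP: in eight of ten or more of these steps the sum lay within 0.7 kcal/mol of the barrier at B3LYP-D3(BJ)/def2-TZVP; on a next step of the class allow for as much.

On this step itself 21.9 kcal/mol with the median added gives 25.3 kcal/mol, 0.3 kcal/mol from the 25.6 kcal/mol at B3LYP-D3(BJ)/def2-TZVP: within that allowance.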